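Student: When someone quotes the barrier of this cycloaddition, which number do they mean?

Tutor: Start with the structures. The diene `O=[N+]([O-])/[CH:8]=[CH:9]/[CH:5]=[CH2:4]` carries a nitro group on C8, while C4 is a plain methylene end. The alkene `N#CCOC(=O)[CH:3]=[CH2:6]` carries the cyanomethyl ester group on C3, and C6 is a methylene end. C4-C6 forms and C8-C3 forms. C5-C9 rises to a double bond, while C4-C5, C9-C8 and C6-C3 each drop to a single bond. In the product `N#CCOC(=O)[C@@H]1CCC=C[C@H]1[N+](=O)[O-]` the nitro and ester groups sit on neighbouring ring carbons. The reacting atoms form a ring of six at the saddle point, and the approach studied is exo, with the ester carbonyl group s-cis to the reacting C6-C3 double bond.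

The forecaster reasoned that both partners carry groups that pull electron density away. It reasoned that such a pair should combine badly, so the barrier should lie above that of a plain butadiene with an acrylate. For the reaction energy, the forecaster argued that exchanging two pi bonds for two sigma bonds should release the usual amount for a cycloaddition of this kind.

Now a convention is needed: the level is ωB97M-V/def2-TZVP//B3LYP-D3(BJ)/def2-SVP in the gas phase and the energies are given in electronic energy, unless something else is named; a barrier is counted from the separated molecules. For the climb to the saddle point the calculation gives a barrier in electronic energy above the separated molecules at ωB97M-V/def2-TZVP//B3LYP-D3(BJ)/def2-SVP in the gas phase that comes to 14.9 kcal/mol. The blind forecast of 24.0 kcal/mol for the barrier in electronic energy above the separated molecules at ωB97M-V/def2-TZVP//B3LYP-D3(BJ)/def2-SVP in the gas phase was 9.1 kcal/mol too high. The whole step comes out with a -48.7 kcal/mol reaction energy in electronic energy between the separate, relaxed molecules of the two sides at ωB97M-V/def2-TZVP//B3LYP-D3(BJ)/def2-SVP in the gas phase. On that energy, the blind forecast of -40.0 kcal/mol for the reaction energy in electronic energy between the separate, relaxed molecules of the two sides at ωB97M-V/def2-TZVP//B3LYP-D3(BJ)/def2-SVP in the gas phase was 8.7 kcal/mol too high.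

Next, change the kind of energy. With zero-point energy included one finds a barrier in electronic energy with zero-point energy above the separated molecules at ωB97M-V/def2-TZVP//B3LYP-D3(BJ)/def2-SVP in the gas phase that comes to 16.9 kcal/mol. The enthalpy of activation is the enthalpy of the saddle point minus that of the starting point, thermal terms included. Here it is a barrier in enthalpy above the separated molecules at ωB97M-V/def2-TZVP//B3LYP-D3(BJ)/def2-SVP in the gas phase that comes to 16.0 kcal/mol. The free energy brings a barrier in free energy (harmonic, 1 atm) above the separated molecules at ωB97M-V/def2-TZVP//B3LYP-D3(BJ)/def2-SVP in the gas phase that comes to 30.6 kcal/mol. Treating the low modes after Grimme yields a barrier in free energy (low modes after Grimme, 1 atm) above the separated molecules at ωB97M-V/def2-TZVP//B3LYP-D3(BJ)/def2-SVP in the gas phase that comes to 31.4 kcal/mol. Changing the standard state of the harmonic value leaves a barrier in free energy (harmonic, 1 M) above the separated molecules at ωB97M-V/def2-TZVP//B3LYP-D3(BJ)/def2-SVP in the gas phase that comes to 28.7 kcal/mol.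

Finally, change the starting point of the count. The two partners form a complex, and from it the same saddle point shows a barrier in electronic energy above the complex of the two partners at ωB97M-V/def2-TZVP//B3LYP-D3(BJ)/def2-SVP in the gas phase that comes to 19.6 kcal/mol.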